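Start with what you can read off the drawing. The amine is `C[CH:3](C)[C:2](C)(C)[NH:9][CH3:6]`. C2 has no hydrogen: it carries two methyl groups, the nitrogen N9 and C3. C3 is the central carbon of an isopropyl group, so it has two methyl groups of its own and one hydrogen. N9 carries one hydrogen and C6, and C6 is a methyl group, with H6 as one of its three hydrogens. Notice that nothing joins C3 directly to N9 or C6 in the reactant. C2 and N9 stand between the carbon that receives H6 and the carbon that holds it.

What happens to all this? Here is the reaction as drawn: `C[CH:3](C)[C:2](C)(C)[NH:9][CH3:6]>>C[C-:2](C)[NH+:9]=[CH2:6].C[CH2:3]C`. Read the right-hand side with care. One fragment keeps C2, N9 and C6, with a negative formal charge on C2, a positive formal charge on N9 and a double bond between N9 and C6. The other fragment is propane, made of C3, its two methyl groups and H6. Which bonds have to change? C3-H6 forms, and C2-C3 and C6-H6 break. So H6 passes from C6 to C3, and C3 parts from C2.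

What would you say about such a step with no computer at hand? The forecaster thought that propane would be a stable fragment to lose. The forecaster reasoned that this gain would be small against the cost of creating the two charges. It argued that the two methyl groups on C2 would destabilise the negative centre further. The forecaster concluded that the step would be strongly endothermic with a very high barrier. The forecaster expected a late transition state because the product would lie so high above the reactant. That transition state should have C2-C3 nearly severed and H6 already close to C3. The forecaster reasoned that the weak C2-C3 bond would give way first. C3 should need radical or anion character before it could pull a hydrogen from what the forecaster mistook for an unactivated methyl group, whose C-H bonds are in fact α to nitrogen. The C6-H6 bond should then break as the hydrogen went over. It pictured a path that would divide into two stages: a carbon-carbon stretch and then a hydrogen shift.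

Now walk the path with the calculation. The level is B3LYP-D3(BJ)/def2-SVP in the gas phase and the energies are given in electronic energy, unless something else is named; a barrier is counted from the minimum at the reactant end of the path. By bond order is meant the Wiberg bond order in the IAO basis.

Which contacts do you watch on the climb? Those of the bonds on your list, with the energy beside them: at 26% of the stretch of the path in which the bonds change the electronic energy at B3LYP-D3(BJ)/def2-SVP in the gas phase is 45.9 kcal/mol above the minimum at the reactant end of the path, with C3-H6 at 2.21 Å (bond order 0.03), C2-C3 at 2.25 Å (0.70), C6-H6 at 1.10 Å (0.93).

Where does the transition state lie? The transition state lies at 72% of the stretch of the path in which the bonds change. What does the molecule look like at that spot? Look again at the same three bonds: at 72% of the stretch of the path in which the bonds change the electronic energy at B3LYP-D3(BJ)/def2-SVP in the gas phase is 70.3 kcal/mol above the minimum at the reactant end of the path, with C3-H6 at 1.48 Å (bond order 0.41), C2-C3 at 2.61 Å (0.29), C6-H6 at 1.34 Å (0.54). The blind forecast that the transition state would be late does not hold: judged by how far the bond changes have come, the transition state is central.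

How high is this saddle point? The calculation gives a barrier in electronic energy above the minimum at the reactant end of the path at B3LYP-D3(BJ)/def2-SVP in the gas phase that comes to 70.3 kcal/mol. Beside it stands a barrier in electronic energy above the minimum at the reactant end of the path at ωB97M-V/def2-TZVP//B3LYP-D3(BJ)/def2-SVP in the gas phase that comes to 79.8 kcal/mol. On the height, the blind forecast of 70.0 kcal/mol for the barrier in electronic energy above the minimum at the reactant end of the path at B3LYP-D3(BJ)/def2-SVP in the gas phase came out 0.3 kcal/mol too low, which counts as a hit.

Now the sequence. Do the bonds change together or one after the other? Take H6 in transit. Along the path C3-H6 and C6-H6 change together. What about the carbon-carbon bond? C2-C3 reaches half of its change at 62% of the stretch of the path in which the bonds change. Set beside it the bond that H6 leaves: C6-H6 reaches half of its change at 74% of that stretch. Regarding the sequence of those two, the blind forecast that C2-C3 would change before C6-H6 along the path has the numbers leaning in its favour: they put C2-C3 ahead, though not by enough on every measure for a firm call. The forecast that the path would run in two stages does not hold: the path has a single stage.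

Follow the path past the saddle point to the last point you need. H6 is the atom to watch there, between C6 and C3: at 98% of the stretch of the path in which the bonds change the electronic energy at B3LYP-D3(BJ)/def2-SVP in the gas phase is 51.6 kcal/mol above the minimum at the reactant end of the path, with C3-H6 at 1.08 Å (bond order 0.88), C2-C3 at 2.76 Å (0.03), C6-H6 at 1.88 Å (0.07). The point at 98% of that stretch is not the path's end: its energy stands 15.5 kcal/mol above the minimum at the product end of the path. The step has a reaction energy of 36.1 kcal/mol in electronic energy between the minima at the two ends of the path at B3LYP-D3(BJ)/def2-SVP in the gas phase. This step's reaction energy is better taken from ωB97M-V/def2-TZVP, which on the same geometries gives +44.1 kcal/mol.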